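The forecaster had the structures and the bonds that change in front of it, along with the level and the medium. What it lacked was any number from the calculation. The step it looked at is this: `CC(=O)O[C:5]1=[CH:9][CH:1]=[CH:8][C:3](C)(C)[S:7]1>>CC(=O)O[C:5](/[CH:9]=[CH:1]\[CH:8]=[C:3](C)C)=[S:7]`.

What can be read off the drawing? The reactant holds a six-membered ring. The ring runs through S7, C5, C9, C1, C8 and C3. C5 bears the oxygen of the ester group, and C3 bears two methyl groups. As drawn, S7-C3 breaks and no bond forms. S7-C5, C3-C8 and C1-C9 rise to double bonds, and C8-C1 and C9-C5 drop to single bonds. The step drawn here, read from left to right, is a six-electron ring opening of a 2H-thiopyran, in which the bond from sulfur to the saturated ring carbon breaks, to an open-chain thiocarbonyl compound with a cis middle double bond.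

How high should the barrier be? The forecaster reasoned that the two methyl groups would help, since C3 would become a well-substituted alkene terminus. It reasoned that the ester oxygen on C5 would donate into the forming thiocarbonyl and soften the transition state. The forecaster thought that a carbon-sulfur double bond would be weak beside its oxygen analogue, and that this would push the barrier above the oxygen case.

How far should S7-C3 stretch at the saddle point? The forecaster expected a large, polarizable sulfur to demand a long stretch before the cyclic electron shift was committed.

What should the transition state look like? The forecaster judged that a mildly uphill reaction would have a central transition state.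

What does the path consist of? The calculation locates a saddle point with a single imaginary frequency of 314i cm-1. The path has a single stage.

How far has the breaking bond stretched? The optimised structures have S7-C3 at 1.86 Å at the reactant end of the path and S7-C3 at 2.57 Å at the transition state. The forecast of 2.40 Å for S7-C3 was 0.17 Å too short.

How high is the climb? The level is PBE0-D3(BJ)/def2-TZVP//B3LYP-D3(BJ)/def2-SVP in the gas phase and the energies are given in enthalpy, unless something else is named; a barrier is counted from the minimum at the reactant end of the path. For the step as a whole the calculation gives a 16.4 kcal/mol reaction energy in enthalpy between the minima at the two ends of the path at PBE0-D3(BJ)/def2-TZVP//B3LYP-D3(BJ)/def2-SVP in the gas phase. The opening of the ring costs a barrier of 23.4 kcal/mol in enthalpy above the minimum at the reactant end of the path at PBE0-D3(BJ)/def2-TZVP//B3LYP-D3(BJ)/def2-SVP in the gas phase. The blind forecast of 28.0 kcal/mol for the barrier in enthalpy above the minimum at the reactant end of the path at PBE0-D3(BJ)/def2-TZVP//B3LYP-D3(BJ)/def2-SVP in the gas phase was 4.6 kcal/mol too high.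

What has happened to the electrons at the saddle point? By bond order is meant the Wiberg bond order in the IAO basis, by charge the IAO charge, at B3LYP-D3(BJ)/def2-SVP. The sulfur end of the breaking bond has a charge of 0.15 e on S7 at the reactant end of the path and a charge of -0.08 e on S7 at the transition state. The carbon end has a charge of -0.01 e on C3 at the reactant end of the path and a charge of 0.14 e on C3 at the transition state.

And how far have the bonds come? S7-C3 has made 68% of its change in bond order, and the saddle point has S7-C3 with a bond order of 0.33. Around the ring stand S7-C5 with a bond order of 1.46, C3-C8 with a bond order of 1.40 and C1-C9 with a bond order of 1.40. The other two ring bonds stand as C8-C1 with a bond order of 1.42 and C9-C5 with a bond order of 1.37. The blind forecast that the transition state would be central does not hold: this is a late transition state.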